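`C=C/[CH:3]=[CH:4]\[CH:5]=[CH:6]/[CH2:9]c1ccoc1>>C=C[CH2:3]/[CH:4]=[CH:5]\[CH:6]=[CH:9]\c1ccoc1`

`C=C/[CH:3]=[CH:4]\[CH:5]=[CH:6]/[CH2:9]CC(C)C>>C=C[CH2:3]/[CH:4]=[CH:5]\[CH:6]=[CH:9]\CC(C)C`

As drawn, from left to right, either reaction is a [1,5]-sigmatropic hydrogen shift.

The two reactants differ at one position, the group on C9: it is a 3-furyl ring in the 3-furyl member and an isobutyl chain in the isobutyl member. Each reactant is otherwise the same open chain of seven carbons with three conjugated double bonds: a vinyl group on C3, a double bond between C3 and C4, another between C5 and C6, and a saturated carbon, C9, at the end. C9 carries H9, a second hydrogen and the varied group. The 3-furyl ring has five atoms, four carbons and one oxygen, and is bound through a ring carbon that has no oxygen neighbour. The isobutyl group is bound through its methylene carbon. In both reactions H9-C9 breaks and H9-C3 forms. C9-C6 and C5-C4 each rise to a double bond, while C6-C5 and C4-C3 each drop to a single bond. The varied group therefore stands directly on C9, an atom that gives up a bond to H9. In each product, C3 is a saturated carbon between the vinyl group and a conjugated diene spanning C4 to C9, and the varied group sits on the double-bonded C9.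

A barrier means, for both members, the height above the reactant at its lowest located minimum; both levels use one set of geometries, optimised at B3LYP-D3(BJ)/def2-SVP; which barrier is the lower is said only for gaps over 1.0 kcal/mol; the kind of energy and the medium stay the same throughout: electronic energy, in the gas phase.

The barriers at B3LYP-D3(BJ)/def2-SVP are 36.4 kcal/mol for the 3-furyl member and 39.8 kcal/mol for the isobutyl member: the two lie 3.4 kcal/mol apart, and the 3-furyl member has the lower barrier.

The 3-furyl member's barrier stands at 38.0 kcal/mol and the isobutyl member's at 41.1 kcal/mol at B3LYP-D3(BJ)/def2-TZVP: the two lie 3.1 kcal/mol apart, and the 3-furyl member has the lower barrier.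

With the change of level the 3-furyl member's barrier moves by +1.6 kcal/mol and the isobutyl member's by +1.3 kcal/mol; with its sign, as the isobutyl member's barrier less the 3-furyl member's, the gap reads +3.4 kcal/mol and then +3.1 kcal/mol: a move of 0.3 kcal/mol.

Among 243 counted pairs that 139 reactions of the class form, barriers move by 1.5 kcal/mol in the median, gaps by 0.2 kcal/mol, each taken without its sign; in eight of ten pairs the gap moves by 0.4 kcal/mol at most; 113 of the pairs have a gap that is called at B3LYP-D3(BJ)/def2-SVP: at B3LYP-D3(BJ)/def2-TZVP the order is kept in 102 of these, turned round in none and too close to call in 11; this pair is one of those counted.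

For a further pair of this class, take the gap at B3LYP-D3(BJ)/def2-SVP as the estimate of the gap at B3LYP-D3(BJ)/def2-TZVP, usually to within 0.4 kcal/mol; the barriers themselves move at least twice as far: 1.5 kcal/mol in the median against 0.2 kcal/mol; none of these numbers says how accurate either level is.

The gap of this pair moves by 0.3 kcal/mol, which lies within the 0.4 kcal/mol that covers eight cases of ten; the 3-furyl member has the lower barrier at B3LYP-D3(BJ)/def2-SVP and at B3LYP-D3(BJ)/def2-TZVP alike: the order holds.

How often such an estimate holds was counted on some computed cases of the class; for further cases it may hold less often.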